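You asked which bonds form and which break in this step, and the answer turns on one hydrogen. Here is the step, from start to end: `[Pd+:1]<-1(<-[P:2](C)(CC[P:3]1(C)C)C)[CH2:5][CH2:4]c1cc(c(cc1N)OC)C(N[C@H]1C[C@@H]2CN(C)C[C@@H](N2C)C1)=O>>[PdH+:1]<-1<-2(<-[CH2:5]=[CH:4]1c1cc(C(N[C@@H]3C[C@H]4CN(C[C@H](N4C)C3)C)=O)c(OC)cc1N)<-[P:2](C)(C)CC[P:3]2(C)C`

As drawn, Pd1-H4 forms, and C4-H4 breaks; C4 joins Pd1 as part of the bound alkene. The drawing shows a beta-hydride elimination at cationic palladium. An arrow shows a ligand atom that lends electrons to the metal, and arrows from neighbouring carbons stand for one side-on hold. The energies and coordinates were obtained with OrbMol v2, a neural network potential.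

Now read what sits on the metal. The ligands of Pd1 at the start include bis(dimethylphosphino)ethane. P2 and P3 each carry two methyl groups and close a five-membered ring with Pd1. The other partner is a two-carbon chain: C5 is a methylene attached to Pd1, and C4 carries H4 and an aromatic ring. That ring holds an amino group, a methoxy group and an amide. The amide nitrogen leads to a bridged bicyclic amine, two six-membered rings sharing a nitrogen bridge, with a methyl group on each of its nitrogens. That far end stays away from the metal in the drawing, and the atoms to watch are Pd1, C4, C5 and H4.

The drawing leaves a few matters open. What holds H4 before the step begins? Though it is not drawn, at the start H4 and C4 are already held by Pd1, an agostic contact. Which atoms face which across Pd1? On Pd1, C5 lies opposite P3 at the start and the former H4 opposite P2 at the end; rearranged forms were not computed. What charge does the system carry? The complex is a cation with one charge, taken without a counterion.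

Take the shape at the three points, beginning with the travelling hydrogen. C4-H4 is 1.19 Å at the start and 1.72 Å in the transition state. Pd1-H4 runs from 1.59 Å in the transition state to 1.57 Å at the end. Next come the carbons on the metal. At the start Pd1-C4 is 2.35 Å, at the transition state 2.33 Å. Pd1-C5 runs from 2.04 Å at the start to 2.15 Å in the transition structure and to 2.35 Å at the end. Between those carbons, the single bond of the drawing becomes the double bond of the alkene. C5-C4 goes from 1.50 Å at the start to 1.41 Å at the transition state and to 1.36 Å at the end. Last come the phosphorus atoms. Pd1-P2 passes from 2.24 Å through 2.32 Å at the transition state to 2.37 Å. Pd1-P3 measures 2.28 Å at the saddle, against 2.34 Å at the start and 2.24 Å at the end.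

That leaves the energies. OrbMol v2 imitates ωB97M-V/def2-TZVPD; a small network trained at that level on like steps corrected the electronic energies. What does that count leave out? The electronic energies contain no zero-point energy, and a hydrogen moves in this step. Numbers mean gas-phase electronic energy, measured from the starting minimum, unless said otherwise. The path crosses a saddle point 4.3 kcal/mol above the start in electronic energy and carries a free energy barrier of 3.7 kcal/mol at 298 K and one atmosphere (low modes after Grimme). The path began from one initial conformer. The second minimum sits 9.9 kcal/mol below the first in electronic energy. The thermal terms come from the uncorrected potential. The free energy of the step at 298 K comes to -8.4 kcal/mol.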